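The reaction `Clc1ccccc1[N:4]=[N+:8]=[N-:9].C/[CH:2]=[CH:6]/[N+](=O)[O-]>>C[C@@H:2]1[N:4](c2ccccc2Cl)[N:8]=[N:9][C@H:6]1[N+](=O)[O-]` places an aryl ring with a chlorine substituent on N4, a methyl group on C2 and a nitro group on C6, while the terminal N9 carries no substituent and N8 stands between N4 and N9. The step drawn here, read from left to right, is a 1,3-dipolar cycloaddition of an azide to an alkene. Partner A is `[N-:9]=[N+:8]=[N:4]c1ccccc1Cl`, which bears N4, N8 and N9, and partner B is `C/[CH:2]=[CH:6]/[N+](=O)[O-]`, which bears C2 and C6. Two bonds form: N4-C2 and N9-C6. C2-C6 and N4-N8 each drop to a single bond. The drawn product holds a five-membered ring.

The forecaster reasoned that the nitro group on C6 would leave the alkene strongly electron-poor, with the largest lobe of its empty orbital on C2. It reasoned that the azide would donate into that orbital, and that the terminal nitrogen would seek C2, mistaking that nitrogen for the more electron-rich end, which in an azide is the substituted nitrogen, here N4. The drawn orientation pairs N9 with C6 instead. The forecaster concluded that this supposed mismatch would lift the barrier above that of the other orientation. The forecaster reasoned that a bond at C2 would let charge at C6 spread into the nitro group, so that N4-C2 should be further along than N9-C6. The forecaster inferred each contact length from typical forming-bond distances, and it expected N4-C2 to be the shorter contact.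

The search for the saddle point ends at a structure with a single imaginary frequency of 390i cm-1. The path has a single stage. How long are the forming bonds at this point? The optimised structure has N4-C2 at 2.06 Å and N9-C6 at 2.17 Å at the transition state. The finished ring has N4-C2 measuring 1.47 Å at the product end of the path and N9-C6 measuring 1.48 Å. The blind forecast of 2.20 Å for N4-C2 at the transition state turned out 0.14 Å too long, which counts as a hit. The forecast of 2.32 Å for N9-C6 turned out 0.15 Å too long, which counts as a hit.

How far has each bond changed? Bond orders are Wiberg bond orders in the IAO basis and charges are IAO charges, at B3LYP-D3(BJ)/def2-SVP. The bond order of N4-C2 at the transition state, 0.37, and that of N9-C6, 0.34, are about the same. N4-C2 has covered 39% of the way to its product bond order at the transition state, and N9-C6 has covered 34% of the way to its product bond order. The blind forecast that N4-C2 would be further along than N9-C6 at the transition state stays open: the calculation does not settle it. The old bonds of the two partners appear with a bond order of 1.44 for C2-C6 at the transition state and a bond order of 2.13 for N9-N8. On average the two forming bonds stand at 37% of their change in bond order, and this is an early transition state.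

Now the energies: unless something else is named, an energy here is an electronic energy at ωB97M-V/def2-TZVP on geometries from B3LYP-D3(BJ)/def2-SVP in the gas phase and a barrier is counted from the separated molecules. What does it cost to bend each partner into its final shape at the saddle point? The electronic distortion energy of partner A at B3LYP-D3(BJ)/def2-SVP in the gas phase, 20.1 kcal/mol, is larger than that of partner B, 9.2 kcal/mol. Against this cost stands an electronic interaction energy of -18.9 kcal/mol between the two distorted partners at the transition state at B3LYP-D3(BJ)/def2-SVP in the gas phase. How high is the barrier? The calculation gives a barrier of 15.0 kcal/mol at ωB97M-V/def2-TZVP//B3LYP-D3(BJ)/def2-SVP in the gas phase, in electronic energy, above the separated molecules. The blind forecast of 17.0 kcal/mol for the barrier in electronic energy above the separated molecules at ωB97M-V/def2-TZVP//B3LYP-D3(BJ)/def2-SVP in the gas phase turned out 2.0 kcal/mol too high, which counts as a hit. Where does the step end? Its end point comes with a -29.6 kcal/mol reaction energy at ωB97M-V/def2-TZVP//B3LYP-D3(BJ)/def2-SVP in the gas phase, in electronic energy, between the separate, relaxed molecules of the two sides.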